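Which bonds have to be made and broken in `CC1(C(F)F)CC[C:3](=[O+:6][O-:8])[CH2:5]C1>>C[C@@]1(C(F)F)CC[C:3]([O:6][OH:8])=[CH:5]C1`? H5-O8 has to form and H5-C5 has to break: H5 stands on C5 on the left of the arrow and on O8 on the right. As drawn, from left to right, this step is a 1,4-shift of a hydrogen from the syn alkyl group of a carbonyl oxide to its end oxygen. I take that on trust only as far as the drawing carries it, so the atoms come one by one.

The ring on the left has six members. C3 is a ring carbon, double-bonded to O6, and O6 carries the formal positive charge while O8, bonded to O6 alone, carries the formal negative one. C5 is a ring methylene beside C3. The ring carbon opposite C3 bears a methyl group and a difluoromethyl group, and the drawing leaves both groups as they are. The chain from C5 runs through C3 and O6 to O8, so three bonds separate the carbon that gives up H5 from the oxygen that takes it. On the right of the arrow, C5-C3 rises to a double bond, C3-O6 drops to a single bond, and the formal charges are gone.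

What the drawing leaves open is where the atoms around H5 stand along the path, and how high the path goes. For the energies, unless the sentence names something else, read every energy as electronic energy at B3LYP-D3(BJ)/def2-SVP in the gas phase and every barrier as measured from the minimum at the reactant end of the path. For the bonds, the bond orders are of Wiberg's kind, in the IAO basis and the charges are IAO charges.

Start with H5: how far does it stand from O8, and how far from C5? 4% of the way along the stretch of the path in which the bonds change, the electronic energy at B3LYP-D3(BJ)/def2-SVP in the gas phase lies 4.9 kcal/mol above the minimum at the reactant end of the path; H5-O8 measures 1.88 Å (bond order 0.07), H5-C5 measures 1.12 Å (0.84).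

Now the saddle point itself: where does the transition state lie? The transition state is reached at 35% of the stretch of the path in which the bonds change. How much of their change have H5-O8 and H5-C5 made at that saddle? At the transition state the two forming and breaking bonds stand, on average, at 42% of their change in bond order; under 40% counts as early and over 60% as late, so it is central; the per cent of the stretch measures something else, the place on the way.

How high does the path go to reach it? The calculation gives a barrier of 14.8 kcal/mol at B3LYP-D3(BJ)/def2-SVP in the gas phase, in electronic energy, above the minimum at the reactant end of the path. Beside it stands a barrier of 14.6 kcal/mol at ωB97M-V/def2-TZVP//B3LYP-D3(BJ)/def2-SVP in the gas phase, in electronic energy, above the minimum at the reactant end of the path. The path has a single stage.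

What do H5-O8 and H5-C5 show beyond the saddle? 51% of the way along the stretch of the path in which the bonds change, the electronic energy at B3LYP-D3(BJ)/def2-SVP in the gas phase lies 6.3 kcal/mol above the minimum at the reactant end of the path; H5-O8 measures 1.10 Å (bond order 0.64), H5-C5 measures 1.58 Å (0.21).

Yet at 51% of that stretch the path is not yet at its end: the energy there lies 25.7 kcal/mol above the minimum at the product end of the path. The whole step comes out at a reaction energy of -19.4 kcal/mol at B3LYP-D3(BJ)/def2-SVP in the gas phase, in electronic energy, between the minima at the two ends of the path.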